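Note to self, groups at the reacting atoms, straight from the drawing: `[BH3-:4][NH3+:9].C/[N:1]=[CH:5]/c1ccncc1>>[BH2:4][NH2:9].C[NH:1][CH2:5]c1ccncc1`. As drawn, from left to right, this step is a transfer of two hydrogens from an amine borane to an imine. In the imine, N1 carries a methyl group, and C5 carries one hydrogen and a six-membered pyridine ring, joined through the ring carbon opposite the ring nitrogen. C5 and N1 share the double bond. The other reactant is ammonia borane: B4 holds three hydrogens, H4 among them, and a formal negative charge, while N9 holds three hydrogens, H9 among them, and a formal positive charge. Now the changes. B4-H4 breaks and H4 passes to C5, where H4-C5 forms. H9-N9 breaks and H9 passes to N1, where H9-N1 forms. C5-N1 drops to a single bond. In the amine product, N1 bears the methyl group, the former H9 and C5, and C5 is a methylene carbon between N1 and the ring. In the other product, B4 and N9 hold two hydrogens each, and neither atom has a formal charge. The structures are the gas-phase ones throughout, and a solvent model is laid on them in single-point calculations; every barrier is taken from the separated molecules; every barrier here is an electronic energy at B3LYP-D3(BJ)/def2-SVP. This step's barrier stands at 6.8 kcal/mol in the gas phase and at 12.0 kcal/mol in a conductor-like polarizable continuum model of toluene: a change of +5.2 kcal/mol. Across the 117 steps counted in this class, the same change of medium shifts the barrier by +5.2 kcal/mol in the median, and by +3.7 kcal/mol to +6.1 kcal/mol in eight of ten; this step, itself counted, lies within that span. Turning to a further step of this class, add 5.2 kcal/mol to the value in the gas phase, and the result estimates that step's barrier in the conductor-like model of toluene; that estimate has a margin of 1.5 kcal/mol, the span's greatest distance from the median; no error of a continuum model is in that margin, only the spread of the shift. For the step at hand, 6.8 kcal/mol plus 5.2 kcal/mol gives 12.0 kcal/mol, the very value computed in the conductor-like model of toluene, to the tenth; without the 5.2 kcal/mol of the rule the gap is 5.2 kcal/mol. This step's gas-phase barrier is better taken from ωB97M-V/def2-TZVP, which on the same geometries gives 13.9 kcal/mol.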